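`CCOC(=O)[C:9]1=[CH:3][CH:6]=[CH:8][C@@:5]1(C)[C:7](=O)OC`

The bonds to make and break run between C5, C7 and C8 in this reaction: `CCOC(=O)[C:9]1=[CH:3][CH:6]=[CH:8][C@@:5]1(C)[C:7](=O)OC>>CCOC(=O)[C:9]1=[C:5](C)[C@H:8]([C:7](=O)OC)[CH:6]=[CH:3]1`. As drawn, from left to right, this step is a [1,5]-sigmatropic shift of an acyl group around a cyclopentadiene ring.

The reactant is a five-membered carbon ring made up of C9, C3, C6, C8 and C5. Two of its ring bonds are drawn double, C3-C9 and C8-C6. C5 is the one ring atom outside those double bonds, and it is a stereocentre with four carbon neighbours: C9 and C8 in the ring, a methyl group, and C7, the carbonyl carbon of a methyl ester group. C9 bears an ethyl ester group, while C3, C6 and C8 each bear one hydrogen.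

One bond forms and one breaks. C7-C8 forms and C7-C5 breaks. C5 and C8 are ring neighbours, so the methyl ester group ends up on the adjacent ring atom, attached through the same carbon, C7. The ring keeps its five atoms, and no hydrogen changes its carbon. No bond inside either ester group changes.

The double bonds of the ring are redrawn as well. C5-C9 rises to a double bond and C6-C3 rises to a double bond, while C8-C6 drops to a single bond and C3-C9 drops to a single bond.

What is new in the product is a different cyclopentadiene. Its methyl-bearing C5 is now part of a ring double bond, and its stereocentre is C8, which bears the methyl ester group and a hydrogen.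

Geometries from B3LYP-D3(BJ)/def2-SVP; on them electronic energies in the gas phase, barriers from the reactant at its lowest located minimum. The barrier of this step: 29.6 kcal/mol at M06-2X/def2-TZVP; 31.2 kcal/mol at ωB97M-V/def2-TZVP; the move, +1.6 kcal/mol. The 60 steps of its class computed alike show +1.5 kcal/mol in the median for that change, eight of ten between +1.1 kcal/mol and +1.9 kcal/mol: this step lies inside that span. The barrier at M06-2X/def2-TZVP with the class's median added came within 0.4 kcal/mol of the barrier at ωB97M-V/def2-TZVP in eight of ten or more of these steps: allow for as much on a next step of the class. Tried on this step: 31.1 kcal/mol expected, 31.2 kcal/mol found at ωB97M-V/def2-TZVP: off by 0.1 kcal/mol, inside the allowance.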